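`O=[N+]([O-])c1cccc(-[c:9]2[n:6][n:4][n:2](-c3ccccc3)[n:5]2)c1`

Take C9-N6 and N2-N4, the two bonds that have to break, and find them in this reaction: `O=[N+]([O-])c1cccc(-[c:9]2[n:6][n:4][n:2](-c3ccccc3)[n:5]2)c1>>O=[N+]([O-])c1cccc([C:9]#[N+:5][N-:2]c2ccccc2)c1.[N:6]#[N:4]`. The step drawn here, read from left to right, is a loss of dinitrogen from a 2,5-disubstituted tetrazole to a nitrile imine.

What do you have on the left? One molecule, built round a five-membered ring of one carbon and four nitrogens. Walk round that ring with me: C9 is bonded to N6, N6 to N4, N4 to N2, N2 to N5, and N5 back to C9. What sits on it? C9 bears a phenyl ring with a nitro group in the meta position, and N2 bears a plain phenyl ring. N4, N5 and N6 carry no substituent, and no hydrogen stands on any of the five ring atoms. The nitro group is drawn the same on both sides of the arrow, and none of its atoms carries a label.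

Now make the two cuts. C9-N6 breaks and N2-N4 breaks. What do they cut out of the ring? A unit of two atoms, N4 and N6, still bonded to each other. C9, N5 and N2 remain linked as a chain.

How many molecules stand on the right, then? Two. In the small one, N4-N6 rises to a triple bond, and that pair is dinitrogen, with nothing else attached. In the large one, the five-membered ring is gone and C9-N5 rises to a triple bond. C9 keeps its nitrophenyl group, N5 now carries a positive formal charge, and N2, with its phenyl ring, now carries a negative formal charge.

B3LYP-D3(BJ)/def2-SVP, gas phase, for energies, geometries and harmonic frequencies alike; in this class one molecule passes through the saddle point, and both barriers count from the reactant at its lowest located minimum. The energy that vibrations keep at absolute zero, the zero-point energy, differs between starting point and saddle point: that difference is added. The barrier goes from 39.7 kcal/mol in electronic energy to 35.9 kcal/mol with zero-point energy: by -3.8 kcal/mol. 197 reactions counted for the class: a median correction of -3.7 kcal/mol, four in five between -3.9 kcal/mol and -3.6 kcal/mol. Taking 3.7 kcal/mol off the electronic barrier of each of these reactions gave the one with zero-point energy to within 0.2 kcal/mol in at least four cases in five: the margin to keep. Here: 39.7 kcal/mol less 3.7 kcal/mol leaves 36.0 kcal/mol, against 35.9 kcal/mol computed: 0.1 kcal/mol apart, inside the margin.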